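In `c1ccc([C:7]#[N+:9][S-:1])cc1.CC(C)O[CH:2]=[CH2:8]>>CC(C)O[C@H:2]1[S:1][N:9]=[C:7](c2ccccc2)[CH2:8]1`, a phenyl ring sits on C7, N9 carries the formal positive charge and S1 the negative one, and an isopropoxy oxygen sits on C2 of the alkene, whose other end, C8, is a bare methylene. As drawn, from left to right, this step is a 1,3-dipolar cycloaddition of a nitrile sulfide to an alkene. The product holds a five-membered ring with sulfur bonded to nitrogen. C7-C8 and S1-C2 are the new bonds, and C8-C2 drops to a single bond. C7-N9 is drawn triple on one side and double on the other.

The forecaster reasoned that the nitrile sulfide was a reactive, weakly bound dipole and that the alkene with its alkoxy group was a good donor. It expected a small frontier-orbital gap. It pictured the large, soft sulfur forming its new bond over a long distance. The barrier should then lie below that of a typical alkene-alkene cycloaddition. On the reaction energy the forecaster reasoned that two pi bonds would be traded for two new single bonds. It argued that the high energy of the nitrile sulfide should make the step strongly exothermic. It thought the sulfur-carbon bond weaker than a carbon-oxygen bond, and it judged the release somewhat less than for the oxygen analog.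

Here the level is ωB97M-V/def2-TZVP//B3LYP-D3(BJ)/def2-SVP in the gas phase, energies are told in electronic energy and a barrier is measured from the separated molecules, save where something else is named. The calculation places the saddle point at a 7.8 kcal/mol barrier above the separated molecules, in electronic energy at ωB97M-V/def2-TZVP//B3LYP-D3(BJ)/def2-SVP in the gas phase. The blind forecast of 13.0 kcal/mol for the barrier in electronic energy above the separated molecules at ωB97M-V/def2-TZVP//B3LYP-D3(BJ)/def2-SVP in the gas phase was 5.2 kcal/mol too high.

Zero-point energy gives an 8.3 kcal/mol barrier above the separated molecules, in electronic energy with zero-point energy at ωB97M-V/def2-TZVP//B3LYP-D3(BJ)/def2-SVP in the gas phase. On the same count, going from electronic energy to electronic energy with zero-point energy at B3LYP-D3(BJ)/def2-SVP in the gas phase moves the barrier, counted from the separated molecules, by 0.5 kcal/mol: the two values count as about the same. Enthalpy gives an 8.1 kcal/mol barrier above the separated molecules, in enthalpy at ωB97M-V/def2-TZVP//B3LYP-D3(BJ)/def2-SVP in the gas phase. Likewise, going from electronic energy to enthalpy at B3LYP-D3(BJ)/def2-SVP in the gas phase moves the barrier, counted from the separated molecules, by 0.3 kcal/mol: the two values count as about the same. Free energy stands as a 19.7 kcal/mol barrier above the separated molecules, in free energy (harmonic, 1 atm) at ωB97M-V/def2-TZVP//B3LYP-D3(BJ)/def2-SVP in the gas phase. At the geometry's own level, going from electronic energy to free energy (harmonic, 1 atm) at B3LYP-D3(BJ)/def2-SVP in the gas phase raises the barrier, counted from the separated molecules, by 11.9 kcal/mol.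

The treatment of low modes after Grimme gives each vibration an entropy between that of a harmonic oscillator and that of a free rotor, closer to the rotor the softer the vibration, while zero-point energy and enthalpy stay harmonic. That treatment gives a 21.2 kcal/mol barrier above the separated molecules, in free energy (low modes after Grimme, 1 atm) at ωB97M-V/def2-TZVP//B3LYP-D3(BJ)/def2-SVP in the gas phase. In the same way, going from electronic energy to free energy (low modes after Grimme, 1 atm) at B3LYP-D3(BJ)/def2-SVP in the gas phase raises the barrier, counted from the separated molecules, by 13.4 kcal/mol. The change of standard state gives a 17.8 kcal/mol barrier above the separated molecules, in free energy (harmonic, 1 M) at ωB97M-V/def2-TZVP//B3LYP-D3(BJ)/def2-SVP in the gas phase. Here, going from electronic energy to free energy (harmonic, 1 M) at B3LYP-D3(BJ)/def2-SVP in the gas phase raises the barrier, counted from the separated molecules, by 10.0 kcal/mol. Both treatments at once give a 19.3 kcal/mol barrier above the separated molecules, in free energy (low modes after Grimme, 1 M) at ωB97M-V/def2-TZVP//B3LYP-D3(BJ)/def2-SVP in the gas phase. With both, going from electronic energy to free energy (low modes after Grimme, 1 M) at B3LYP-D3(BJ)/def2-SVP in the gas phase raises the barrier, counted from the separated molecules, by 11.5 kcal/mol.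

The same geometries can go to other levels: with the saddle point and the minima on both sides kept as optimised at B3LYP-D3(BJ)/def2-SVP, the barrier in electronic energy above the separated molecules in the gas phase comes to 2.6 kcal/mol at B3LYP-D3(BJ)/def2-SVP, 5.2 kcal/mol at B3LYP-D3(BJ)/def2-TZVP, 7.2 kcal/mol at M06-2X/6-31G(d), 9.4 kcal/mol at M06-2X/def2-TZVP and 7.8 kcal/mol at ωB97M-V/def2-TZVP. Taken one by one, with B3LYP-D3(BJ)/def2-SVP as the reference, B3LYP-D3(BJ)/def2-TZVP//B3LYP-D3(BJ)/def2-SVP gives a barrier, counted from the separated molecules, that is 2.6 kcal/mol higher, in electronic energy in the gas phase. Next, with B3LYP-D3(BJ)/def2-SVP as the reference, M06-2X/6-31G(d)//B3LYP-D3(BJ)/def2-SVP gives a barrier, counted from the separated molecules, that is 4.6 kcal/mol higher, in electronic energy in the gas phase. Finally, with B3LYP-D3(BJ)/def2-SVP as the reference, M06-2X/def2-TZVP//B3LYP-D3(BJ)/def2-SVP gives a barrier, counted from the separated molecules, that is 6.8 kcal/mol higher, in electronic energy in the gas phase.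

The path ends with a -32.8 kcal/mol reaction energy between the minima at the two ends of the path, in electronic energy at B3LYP-D3(BJ)/def2-SVP in the gas phase. The step shows a -42.7 kcal/mol reaction energy between the minima at the two ends of the path, in electronic energy at ωB97M-V/def2-TZVP//B3LYP-D3(BJ)/def2-SVP in the gas phase. The reaction has a -50.9 kcal/mol reaction energy between the separate, relaxed molecules of the two sides, in electronic energy at ωB97M-V/def2-TZVP//B3LYP-D3(BJ)/def2-SVP in the gas phase. The blind forecast of -48.0 kcal/mol for the reaction energy in electronic energy between the separate, relaxed molecules of the two sides at ωB97M-V/def2-TZVP//B3LYP-D3(BJ)/def2-SVP in the gas phase was 2.9 kcal/mol too high.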